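Start with the drawing: `FC(F)(F)[C:3]#[C:8][CH2:6][B:5]1OCCO1.COC[CH:1]=[O:4]>>COC[C@H:1]([C:3](C(F)(F)F)=[C:8]=[CH2:6])[O:4][B:5]1OCCO1`. Partner A is `FC(F)(F)[C:3]#[C:8][CH2:6][B:5]1OCCO1`, which bears C3, B5, C6 and C8, and partner B is `COC[CH:1]=[O:4]`, which bears C1 and O4. In partner A, C3 carries a trifluoromethyl group and is triple-bonded to C8; C8 is bonded to the methylene carbon C6, and C6 carries B5. B5 is part of a five-membered ring with two oxygens and two carbons. In partner B, C1 is the aldehyde carbon, with a hydrogen and a methoxymethyl group on it, and O4 is its oxygen. As drawn, from left to right, this step is a propargylboration of an aldehyde, in which the far end of the triple bond takes the carbonyl carbon over a ring of six.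

Now the bookkeeping. Two bonds form, C3-C1 and B5-O4, and one breaks, C6-B5. In the drawing, O4-C1 drops to a single bond, C8-C6 gains double-bond character, and C3-C8 ends as a double bond.

Open questions for later me. Boron has to let go of C6 and take O4 while C3 reaches C1: in what sequence? Which new bond has come further at the saddle point? Does C6-B5 go with C3-C1 or with B5-O4? Which partner hands over electrons? How high is the climb, and where does the step end?

At the saddle point, C1, O4, B5, C6, C8 and C3 form a ring of six. The optimised structure has lengths of 2.27 Å for C3-C1 and 1.53 Å for B5-O4 and 1.76 Å for C6-B5 at the transition state. For scale, the forming bonds come to C3-C1 measuring 1.53 Å at the product end of the path and B5-O4 measuring 1.35 Å, and the breaking bond starts from C6-B5 measuring 1.58 Å at the reactant end of the path.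

Lengths alone leave the progress of each bond open. Bond orders are Wiberg bond orders in the IAO basis and charges are IAO charges, at B3LYP-D3(BJ)/def2-SVP. B5-O4 has covered 62% of the way to its product bond order at the transition state. C3-C1 has covered 27% of the way to its product bond order, and C6-B5 has covered 32% of the way to its product bond order. On average the three forming and breaking bonds stand at 40% of their change in bond order. As for the sequence, along the path C3-C1 lags behind B5-O4, and along the path C6-B5 lags behind B5-O4. On the remaining pairing, along the path C6-B5 and C3-C1 change together. The path has a single stage, and the saddle point is central.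

Now the electrons. On the orbitals, the gap from the HOMO of partner A to the LUMO of partner B at B3LYP-D3(BJ)/def2-SVP, 6.7 eV, is smaller than the gap from the HOMO of partner B to the LUMO of partner A at B3LYP-D3(BJ)/def2-SVP, 7.2 eV. In the charges, partner A has taken up 0.16 e of charge at the transition state, and partner B has given up 0.16 e of charge at the transition state. For O4, the new neighbour of B5, the calculation has a charge of -0.39 e on O4 at the reactant end of the path and a charge of -0.30 e on O4 at the transition state.

Last, the energies. What follows is electronic energy at ωB97M-V/def2-TZVP on geometries from B3LYP-D3(BJ)/def2-SVP in the gas phase, with each barrier counted from the complex of the two partners, wherever nothing else is named. The climb comes out as a barrier of 13.9 kcal/mol above the complex of the two partners, in electronic energy at ωB97M-V/def2-TZVP//B3LYP-D3(BJ)/def2-SVP in the gas phase. The computed end of the step is a -37.2 kcal/mol reaction energy between the minima at the two ends of the path, in electronic energy at ωB97M-V/def2-TZVP//B3LYP-D3(BJ)/def2-SVP in the gas phase.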